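Notes to self on the chlorodiene plus imide cycloaddition, forecast against calculation.

What the forecaster could see: the two drawn molecules, the product, the list of bonds that change, and the question asked. What it could not see: any energy, any length, any bond order from the calculation. To fix names, partner A is `[CH2:4]=[CH:7][C:6](=[CH2:3])Cl`, which bears C3, C4, C6 and C7, and partner B is `CN1C(=O)[CH:9]=[CH:8]C1=O`, which bears C8 and C9. The whole step, with labels, is `Cl[C:6]([CH:7]=[CH2:4])=[CH2:3].CN1C(=O)[CH:9]=[CH:8]C1=O>>CN1C(=O)[C@H:9]2[CH2:4][CH:7]=[C:6](Cl)[CH2:3][C@H:8]2C1=O`.

Reading the drawings only. The chlorine sits on C6, and C6 is joined to the methylene end C3 and to C7, which carries the other methylene end, C4. In the imide, C8 and C9 are the two ring carbons of the double bond, each next to a carbonyl group, and the nitrogen bears a methyl group. Two bonds form: C4-C9 is a new bond and C3-C8 is a new bond. C7-C6 rises to a double bond. C4-C7 drops to a single bond, C6-C3 drops to a single bond, and C9-C8 drops to a single bond. The product has a new six-membered carbon ring fused to the five-membered imide ring, with the chlorine still on C6. The approach treated here is the endo one, and the reacting atoms form a ring of six atoms at the saddle point.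

Now the forecast, retold briefly. The forecaster reasoned that the two carbonyl groups pull electron density away from C8 and C9, so that the diene would act as the donor in the pair. The forecaster thought the chlorine would take away a bit of the diene's reactivity. The barrier was therefore expected to lie slightly above that of an unsubstituted diene with the same kind of partner. The forecaster assumed that the functional and its dispersion treatment would help a compact transition state. On the geometry, the forecaster argued that the imide is symmetric, so that any difference between the two forming bonds should come from the chlorine alone. The forecaster pictured C3 with the larger frontier coefficient, so that C3-C8 should be the tighter contact of the two by a small margin. The forecaster judged that the new bonds would still be long compared with their final lengths and the diene only partly bent, so that the transition state should lie on the early side.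

On to the computed saddle point, geometry before energy. The optimised structure has C4-C9 measuring 2.29 Å at the transition state. For this contact, the forecast of 2.30 Å for C4-C9 came out 0.01 Å too long, which counts as a hit. The other contact comes out as C3-C8 measuring 2.26 Å. The forecast of 2.24 Å for C3-C8 came out 0.02 Å too short, which counts as a hit. For my own reference, both end as ordinary single bonds, with C4-C9 measuring 1.54 Å at the product end of the path and C3-C8 measuring 1.54 Å.

Next question: how far has the bonding come at that point? A word on definitions: the bond orders are of Wiberg's kind, in the IAO basis and the charges are IAO charges, at B3LYP-D3(BJ)/def2-SVP. The new contacts appear as C4-C9 with a bond order of 0.31 at the transition state and C3-C8 with a bond order of 0.33. Inside the diene I note C4-C7 with a bond order of 1.54, C6-C3 with a bond order of 1.49 and C7-C6 with a bond order of 1.32. The imide double bond shows up as C9-C8 with a bond order of 1.48. As a single figure, on average the two forming bonds stand at 31% of their change in bond order. Regarding the position of the saddle point on the path, the blind forecast that the transition state would be early holds: the transition state is early.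

How the changes are spread over the path: along the path the bonds change in one stage, and along the path C3-C8 and C4-C9 change together.

Orbitals and charge flow, noted for later use. The gap from the HOMO of partner B to the LUMO of partner A at B3LYP-D3(BJ)/def2-SVP, 6.3 eV, is larger than the gap from the HOMO of partner A to the LUMO of partner B at B3LYP-D3(BJ)/def2-SVP, 3.9 eV. In the charges, partner A has given up 0.12 e of charge at the transition state.

Finally the energies. Convention: barriers are counted from the separated molecules; unless something else is named they are given in electronic energy, in the gas phase, at PBE0-D3(BJ)/def2-SVP//B3LYP-D3(BJ)/def2-SVP. The overall change is a -61.4 kcal/mol reaction energy in electronic energy between the separate, relaxed molecules of the two sides at PBE0-D3(BJ)/def2-SVP//B3LYP-D3(BJ)/def2-SVP in the gas phase. The climb to the saddle point is a barrier of 3.3 kcal/mol in electronic energy above the separated molecules at PBE0-D3(BJ)/def2-SVP//B3LYP-D3(BJ)/def2-SVP in the gas phase. On that height, the blind forecast of 12.0 kcal/mol for the barrier in electronic energy above the separated molecules at PBE0-D3(BJ)/def2-SVP//B3LYP-D3(BJ)/def2-SVP in the gas phase came out 8.7 kcal/mol too high. With the geometries unchanged, a better level, ωB97M-V/def2-TZVP, gives this step a barrier of 12.1 kcal/mol and a reaction energy of -51.5 kcal/mol.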